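`[H]/N=[C:4](/[CH:5]=O)[C:3](N)=[O:8]`

Two bonds carry this rearrangement: C5-O8 forms and C4-C5 breaks. In the reactant `[H]/N=[C:4](/[CH:5]=O)[C:3](N)=[O:8]`, C4 is the imine carbon; it bears the formyl carbon C5 on one side and the amide carbon C3 on the other, and C3 is doubly bonded to O8. The formyl group leaves C4 and arrives at O8, giving the product `N=[C:4]=[C:3](N)[O:8][CH:5]=O`. Around this migration the drawn bonds adjust. C3-O8 drops to a single bond. C3-C4 rises to a double bond, so that C4 ends with two double bonds, one to nitrogen and one to C3. At the saddle point the reacting atoms C3, C4, C5 and O8 form a ring of four atoms.

The saddle point and the minima on both sides of it were optimised at B3LYP-D3(BJ)/def2-SVP in the gas phase. Every other level discussed below is a single point on those structures.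

For a case of this kind a review has to ask how high the barrier is, and how far the quoted number depends on the level at which it is evaluated. What does leaving out the dispersion correction do to it? What do two other levels with another basis set do to it? And what is the energy of the product relative to the reactant?

One convention comes before any energy: what follows is electronic energy at B3LYP-D3(BJ)/def2-SVP in the gas phase wherever nothing else is named, with each barrier counted from the minimum at the reactant end of the path.

The shifts come before the barriers, level by level. Set against B3LYP-D3(BJ)/def2-SVP, B3LYP/def2-SVP//B3LYP-D3(BJ)/def2-SVP moves the barrier, counted from the minimum at the reactant end of the path, by 0.4 kcal/mol, which counts as about the same, both in electronic energy in the gas phase. Set against B3LYP-D3(BJ)/def2-SVP, M06-2X/def2-TZVP//B3LYP-D3(BJ)/def2-SVP raises the barrier, counted from the minimum at the reactant end of the path, by 2.1 kcal/mol, both in electronic energy in the gas phase. Set against B3LYP-D3(BJ)/def2-SVP, ωB97M-V/def2-TZVP//B3LYP-D3(BJ)/def2-SVP raises the barrier, counted from the minimum at the reactant end of the path, by 2.3 kcal/mol, both in electronic energy in the gas phase.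

The absolute values for this one saddle point are taken in the same order of levels. In the calculation, the barrier in electronic energy above the minimum at the reactant end of the path in the gas phase, always with the saddle point and the minima on both sides as optimised at B3LYP-D3(BJ)/def2-SVP, comes to 63.5 kcal/mol at B3LYP-D3(BJ)/def2-SVP, 63.1 kcal/mol at B3LYP/def2-SVP, 65.5 kcal/mol at M06-2X/def2-TZVP and 65.8 kcal/mol at ωB97M-V/def2-TZVP.

The reaction energies relate the two minima at the ends of the path, and they are taken in the same order again. The geometry's own level yields a 28.7 kcal/mol reaction energy in electronic energy between the minima at the two ends of the path at B3LYP-D3(BJ)/def2-SVP in the gas phase. The single point on these structures has a 27.9 kcal/mol reaction energy in electronic energy between the minima at the two ends of the path at B3LYP/def2-SVP//B3LYP-D3(BJ)/def2-SVP in the gas phase. Next comes a 25.3 kcal/mol reaction energy in electronic energy between the minima at the two ends of the path at M06-2X/def2-TZVP//B3LYP-D3(BJ)/def2-SVP in the gas phase. The remaining level returns a 28.4 kcal/mol reaction energy in electronic energy between the minima at the two ends of the path at ωB97M-V/def2-TZVP//B3LYP-D3(BJ)/def2-SVP in the gas phase.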